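Student: How high is the barrier for this double hydrogen transfer, and what does the number depend on?

Tutor: Start with the bonds. In `[H]/[N:9]=[N:5]/C(=C)[CH:6](N)[OH:4]` the carbon C6 carries H6 and the hydroxyl oxygen O4 carries H4. Next to C6, across the vinyl carbon, sits the nitrogen-nitrogen double bond N5-N9. In the product `C=C([NH:5][NH2:9])[C:6](N)=[O:4]` both hydrogens have changed places. C6-H6 breaks and N5-H6 forms. O4-H4 breaks and N9-H4 forms. That makes two bonds that break and two that form. The rest is read off the drawings: C6-O4 rises to a double bond, giving the amide carbonyl, and N5-N9 drops to a single bond, giving the hydrazine unit.

At the saddle point the reacting atoms form a ring of six atoms: H6, C6, O4, H4, N9 and N5.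

Now your question splits into several. How high is the climb to that saddle point? What does the step release or cost between its two minima? And what do other levels give for the same structures? A convention comes before any energy: barriers are counted from the minimum at the reactant end of the path; unless something else is named they are given in electronic energy, in the gas phase, at B3LYP-D3(BJ)/def2-SVP.

For the geometry's own level the calculation finds a barrier in electronic energy above the minimum at the reactant end of the path at B3LYP-D3(BJ)/def2-SVP in the gas phase that comes to 58.7 kcal/mol. Across the whole step it has a reaction energy in electronic energy between the minima at the two ends of the path at B3LYP-D3(BJ)/def2-SVP in the gas phase that comes to -29.2 kcal/mol.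

The other two levels are single points on the structures of the saddle point and of the minima on both sides. One of them yields a barrier in electronic energy above the minimum at the reactant end of the path at M06-2X/def2-TZVP//B3LYP-D3(BJ)/def2-SVP in the gas phase that comes to 68.3 kcal/mol. Set against the starting number, in electronic energy in the gas phase, the change from B3LYP-D3(BJ)/def2-SVP to M06-2X/def2-TZVP//B3LYP-D3(BJ)/def2-SVP raises the barrier, counted from the minimum at the reactant end of the path, by 9.6 kcal/mol. Its value between the end points is a reaction energy in electronic energy between the minima at the two ends of the path at M06-2X/def2-TZVP//B3LYP-D3(BJ)/def2-SVP in the gas phase that comes to -27.2 kcal/mol.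

What about the remaining level? Here the saddle point comes with a barrier in electronic energy above the minimum at the reactant end of the path at ωB97M-V/def2-TZVP//B3LYP-D3(BJ)/def2-SVP in the gas phase that comes to 66.0 kcal/mol. For the two minima this calculation has a reaction energy in electronic energy between the minima at the two ends of the path at ωB97M-V/def2-TZVP//B3LYP-D3(BJ)/def2-SVP in the gas phase that comes to -27.3 kcal/mol. As for the shift, in electronic energy in the gas phase, the change from B3LYP-D3(BJ)/def2-SVP to ωB97M-V/def2-TZVP//B3LYP-D3(BJ)/def2-SVP raises the barrier, counted from the minimum at the reactant end of the path, by 7.3 kcal/mol.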